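`[CH3:2][OH:8].FC(F)[C:1](c1ccccn1)=[O:9]`

What happens to the hydrogen transfer from methanol to the ketone when the 2-pyridyl group on C1 is swapped for a 1,3-dioxolan-2-yl group?

One group is changed and nothing else, so let us start there. The ketone of the first member is `[O:9]=[C:1](c1ccccn1)C(F)F`, and that of the second is `[O:9]=[C:1](C(F)F)C1OCCO1`. The 2-pyridyl group is joined to C1 through the ring carbon next to the ring nitrogen. The 1,3-dioxolan-2-yl group is joined to C1 through the ring carbon that lies between the two ring oxygens. The difluoromethyl group on C1 stays, and the partner in both members is `CO`.

Now draw the step for the 2-pyridyl member: `[CH3:2][OH:8].FC(F)[C:1](c1ccccn1)=[O:9]>>[CH2:2]=[O:8].FC(F)[C@@H:1](c1ccccn1)[OH:9]`. H2 passes from C2 to C1, and H8 passes from O8 to O9, in the same step. H2-C1 and H8-O9 form; H2-C2 and O8-H8 break. C1 is the carbonyl carbon, and it takes on the new bond to the former H2. The changed group therefore sits directly on an atom that gains a bond.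

That leaves three open questions. How high is the barrier in each member? How far has each bond come at the transition state? Where does the step end?

For the energies, energies are given in electronic energy at ωB97M-V/def2-TZVP//B3LYP-D3(BJ)/def2-SVP in the gas phase, unless something else is named, and a barrier is counted from the separated molecules. On the barrier, from the 2-pyridyl member to the 1,3-dioxolan-2-yl member the barrier in electronic energy above the separated molecules at ωB97M-V/def2-TZVP//B3LYP-D3(BJ)/def2-SVP in the gas phase goes down by 6.9 kcal/mol, from 30.2 kcal/mol to 23.3 kcal/mol.

Next we look inside the two transition states, and for that we need a measure of bond change: bond orders are Wiberg bond orders in the IAO basis, at B3LYP-D3(BJ)/def2-SVP. Start at the changed carbon: how far has H2-C1 come? Then take the other new bond, H8-O9, on the oxygen of the same carbonyl. Then come H2-C2 and O8-H8, the two bonds that break in the methanol. How evenly do all four change? The two members are about the same in the mean share of their change in bond order that the four forming and breaking bonds have made, the share of its change in bond order that H2-C1 has made, the share of its change in bond order that H8-O9 has made, the share of its change in bond order that H2-C2 has made, the share of its change in bond order that O8-H8 has made and the synchronicity, all at the transition state.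

Now take each member alone. At the transition state of the 2-pyridyl member, H2-C1, H8-O9, H2-C2 and O8-H8 are about equally far along. For the other member, H2-C1, H8-O9 and H2-C2 are about equally far along at the transition state of the 1,3-dioxolan-2-yl member.

Where on the path does the saddle point stand? The transition state is central in both members.

Then comes the end of the step, with the products apart. The reaction energy in electronic energy between the separate, relaxed molecules of the two sides at ωB97M-V/def2-TZVP//B3LYP-D3(BJ)/def2-SVP in the gas phase for the 1,3-dioxolan-2-yl member, -4.9 kcal/mol, is lower than that for the 2-pyridyl member, -1.2 kcal/mol.

A final look at the two barriers uses the level of the geometries: the barrier in electronic energy above the separated molecules at B3LYP-D3(BJ)/def2-SVP in the gas phase for the 1,3-dioxolan-2-yl member, 13.3 kcal/mol, is lower than that for the 2-pyridyl member, 21.1 kcal/mol.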